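What could the forecaster see, and what stayed hidden from it? The forecaster had the drawn structures and the changing bonds in front of it. No energy, length or charge of the calculation was open to it. The step as drawn is `CC(C)/[CH:8]=[N+:6](/C)[CH2-:9].Br[C:7]#[CH:4]>>CC(C)[C@@H:8]1[N:6](C)[CH2:9][C:7](Br)=[CH:4]1`.

As drawn, from left to right, this step is a 1,3-dipolar cycloaddition of an azomethine ylide to an alkyne.

Partner A is `[CH2-:9]/[N+:6](C)=[CH:8]\C(C)C`, which bears N6, C8 and C9, and partner B is `[CH:4]#[C:7]Br`, which bears C4 and C7. As drawn, N6 carries the positive charge, the methylene end C9 carries the negative charge and C8 bears the isopropyl group. C7 bears the bromine and C4 bears a hydrogen. C8-C4 and C9-C7 form, so a ring of five atoms closes around N6, the C8-N6 double bond drops to a single bond, and the product keeps a double bond between C4 and C7.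

How high would the climb be? The forecaster reasoned that the ylide and the alkyne should have a small gap between their frontier orbitals. The bromine on C7 should lower the empty orbital of the alkyne a little and should polarize the triple bond. The forecaster judged that a simple alkyne would be a weakly activated partner, and that the isopropyl group on C8 would add cost.

Which forming bond should be shorter at the saddle point? The forecaster reasoned that the methylene end C9 would carry the greater negative charge and would be unhindered. It expected C7 to be the more electrophilic end of the alkyne. C9-C7 should be the shorter of the two, and C8-C4 should stay longer because of the isopropyl group and the weaker polarization at that end. The forecaster judged that both distances would stand above their final values. It pictured an alkyne only starting to bend, and it concluded that the transition state would be central.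

Before any energy can be read, the way of counting has to be settled: unless something else is named, an energy here is an electronic energy with zero-point energy at ωB97X-D/def2-TZVP on geometries from B3LYP-D3(BJ)/def2-SVP in the gas phase and a barrier is counted from the complex of the two partners. How high is the climb, then? The calculation gives a barrier of 4.4 kcal/mol at ωB97X-D/def2-TZVP//B3LYP-D3(BJ)/def2-SVP in the gas phase, in electronic energy with zero-point energy, above the complex of the two partners. The blind forecast of 13.0 kcal/mol for the barrier in electronic energy with zero-point energy above the complex of the two partners at ωB97X-D/def2-TZVP//B3LYP-D3(BJ)/def2-SVP in the gas phase was 8.6 kcal/mol too high. For the step as a whole, the path ends at a reaction energy of -84.3 kcal/mol at ωB97X-D/def2-TZVP//B3LYP-D3(BJ)/def2-SVP in the gas phase, in electronic energy with zero-point energy, between the minima at the two ends of the path.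

What does it cost to bring each partner into its shape at the saddle point? The electronic distortion energy of partner A at B3LYP-D3(BJ)/def2-SVP in the gas phase, 2.6 kcal/mol, is smaller than that of partner B, 5.4 kcal/mol. Set beside those costs stands an electronic interaction energy of -11.7 kcal/mol between the two distorted partners at the transition state at B3LYP-D3(BJ)/def2-SVP in the gas phase.

Now the geometry: how long are the forming bonds? The optimised structure has a C8-C4 distance of 2.72 Å at the transition state. The forecast of 2.38 Å for C8-C4 was 0.34 Å too short. The second forming bond comes out with a C9-C7 distance of 2.60 Å. The forecast of 2.22 Å for C9-C7 was 0.38 Å too short. What are the final values to hold these against? The product end of the path has a C8-C4 distance of 1.51 Å at the product end of the path and a C9-C7 distance of 1.50 Å.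

Distances alone leave open how much bonding exists, so what else has to be known? Bond orders and charges can answer that, and their meaning needs fixing: bond orders are Wiberg bond orders in the IAO basis and charges are IAO charges, at B3LYP-D3(BJ)/def2-SVP. The saddle point has a bond order of 0.13 for C8-C4 at the transition state and a bond order of 0.15 for C9-C7. On average the two forming bonds stand at 12% of their change in bond order. Among the bonds already present, the same structure has a bond order of 1.36 for C8-N6, a bond order of 1.35 for C9-N6 and a bond order of 2.69 for C4-C7. And the charge between the partners? Partner A has given up 0.15 e of charge at the transition state, and partner B has taken up 0.15 e of charge at the transition state.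

Where on the path, then, does the saddle point stand? The blind forecast that the transition state would be central does not hold: the transition state is early.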